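`[CH:9]#[N+:6][S-:3].C[C:5](C)=[CH:7]CC#N>>C[C:5]1(C)[CH:9]=[N:6][S:3][C@@H:7]1CC#N`

`[CH:9]#[N+:6][S-:3].C[C:5](C)=[CH:7]c1ccoc1>>C[C:5]1(C)[CH:9]=[N:6][S:3][C@H:7]1c1ccoc1`

One class holds both reactions shown: taken from left to right as drawn, either one is a 1,3-dipolar cycloaddition of a nitrile sulfide to an alkene.

The two reactions differ in one place: the cyanomethyl member has a cyanomethyl group on C7, and the 3-furyl member has a 3-furyl group there. The left-hand side of each reaction holds two separate molecules. One is the nitrile sulfide, a chain of C9, N6 and S3 with a formal positive charge on N6 and a formal negative charge on S3. The other is an alkene with a C5-C7 double bond and two methyl groups on C5. The right-hand side of each reaction holds one uncharged molecule with a five-membered ring, running C5, C9, N6, S3, C7 and back to C5. Its new bonds are C9-C5 and S3-C7. The triple bond C9-N6 is drawn as a double bond there, and the double bond C5-C7 drops to a single bond. In the cyanomethyl member a methylene carbon links the cyano group to C7; in the 3-furyl member a carbon of the furan ring is bonded to C7 directly. On both sides of each reaction, C7 is an atom whose bonds change.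

Two reaction energies within 1.0 kcal/mol of each other are too close to call; otherwise the more negative one is named as the lower; neither kind of energy has structures of its own: structures and harmonic frequencies are those of B3LYP-D3(BJ)/def2-SVP; the reaction energies compared come from the single level B3LYP-D3(BJ)/def2-SVP, for the gas phase; both reaction energies are defined alike: the difference between the separate, relaxed molecules of the two sides, with the left-hand side subtracted; each free energy is that of ideal gases at 1 atm and 298.15 K; where two molecules become one, the free motion of two is traded for vibration in one, and the entropy so lost puts the reaction energy in free energy above the electronic one. For the reaction energy in electronic energy the calculation returns -44.7 kcal/mol for the cyanomethyl member and -42.5 kcal/mol for the 3-furyl member; the cyanomethyl member's reaction energy is the lower of the two, by 2.2 kcal/mol. In free energy the reaction energy of the cyanomethyl member is -26.5 kcal/mol and that of the 3-furyl member -25.2 kcal/mol: the cyanomethyl member is lower in reaction energy by 1.3 kcal/mol. The difference, the 3-furyl member's reaction energy less the cyanomethyl member's, is what a formal exchange would cost or give: the 3-furyl member's reaction forwards together with the cyanomethyl member's backwards. On going from electronic energy to free energy the reaction energy of the cyanomethyl member shifts by +18.2 kcal/mol, the one of the 3-furyl member by +17.3 kcal/mol; that takes the difference from +2.2 kcal/mol to +1.3 kcal/mol: a change of 0.9 kcal/mol. For 1,131 pairs from 621 reactions of the class, signs aside, the median is 17.4 kcal/mol for a reaction energy's shift and 0.7 kcal/mol for a difference's change, and 1.4 kcal/mol bounds the change in eight pairs out of ten; a lower member can be named in electronic energy in 879 pairs: in free energy the same member is lower in 802, the other in none, and the call is too close in 77; this pair was itself counted. Looking ahead to the next pair of this class, the difference in free energy can be put equal to the one in electronic energy, a rule that is off by 1.4 kcal/mol or less eight times out of ten; the lower member stays the lower in 802 of 879 pairs that can be ranked; the 0.7 kcal/mol of a difference compares with 17.4 kcal/mol for a reaction energy on its own: at least double; what is measured is the change of the kind of energy, not the error of the harmonic treatment. The rule, applied to this pair, misses by 0.9 kcal/mol, within the 1.4 kcal/mol allowed; the ranking is the same both times: the cyanomethyl member lies lower in electronic energy and in free energy.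

How often such an estimate holds was counted on some computed cases of the class; for further cases it may hold less often.

On the same geometries the more reliable ωB97M-V/def2-TZVP gives electronic reaction energies of -52.1 kcal/mol for the cyanomethyl member and -51.0 kcal/mol for the 3-furyl member. In free energy, by the same corrections as above, they become -33.9 kcal/mol for the cyanomethyl member and -33.7 kcal/mol for the 3-furyl member, so there the two reaction energies are too close to rank.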